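`[H]/N=[CH:1]\[O:4][CH:7](CC)[NH:3]O`

Which bonds among N3-C1, O4-C1, C7-N3 and C7-O4 have to be made, and which have to be broken, in `[H]/N=[CH:1]\[O:4][CH:7](CC)[NH:3]O>>CC[CH:7]=[O:4].[H]/N=[CH:1]\[NH:3]O`? A carbon-nitrogen bond forms, a carbon-nitrogen bond breaks, a carbon-oxygen bond breaks and a carbon-oxygen single bond becomes a double bond: this pattern the step shares with the other members of its class, steps that start from one molecule, all from two public data sets, all recomputed alike. In the steps of one class the same bonds change and the same ones share an atom; the members have at most 10 non-hydrogen atoms. Now read it off the drawing with me. The reactant `[H]/N=[CH:1]\[O:4][CH:7](CC)[NH:3]O` is one open-chain molecule, and you will find its reacting atoms in a row: C1, O4, C7, N3. What sits on them? C1 bears one hydrogen and a double bond to an unlabelled nitrogen, which carries a hydrogen of its own. O4 is the oxygen bridging C1 and C7. C7 bears one hydrogen and an ethyl group, and N3 bears one hydrogen and a hydroxyl group. Where does the chain come apart? N3-C1 forms, while O4-C1 and C7-N3 break, and C7-O4 rises to a double bond. At the saddle point, the reacting atoms form a ring of four atoms. And what do you get? Two molecules: propanal `CC[CH:7]=[O:4]`, whose C7 now carries O4 as its carbonyl oxygen, and `[H]/N=[CH:1]\[NH:3]O`, whose C1 now bears two nitrogens, the doubly bonded one and N3. Electronic energies in the gas phase, barriers from the minimum at the reactant end of the path; both levels on geometries from B3LYP-D3(BJ)/def2-SVP. From B3LYP/def2-SVP to B3LYP-D3(BJ)/def2-SVP this step's barrier goes from 52.6 kcal/mol to 51.7 kcal/mol: by -0.9 kcal/mol. Among the 128 steps of its class computed alike the median move is -0.9 kcal/mol; between -2.0 kcal/mol and -0.4 kcal/mol lie eight of ten: this step lies inside that span. The class moves by -0.9 kcal/mol in the median, by less than its allowance; on a single step the median may help or not; the barrier at B3LYP-D3(BJ)/def2-SVP of a next step computed alike is estimated by its barrier at B3LYP/def2-SVP with the class's median added, give or take 1.1 kcal/mol: it held in eight of ten or more of these steps. Two distances for this step: 0.9 kcal/mol between its barriers at B3LYP/def2-SVP and at B3LYP-D3(BJ)/def2-SVP as they stand, 0.0 kcal/mol once the median is added (51.7 kcal/mol): the latter is within the allowance. This step is itself among the 128 steps counted.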